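Read the drawing before trusting any number: `C[Se@:4](=[O:7])[C:1]1(C2CC2)CC[CH2:5]1>>C[Se:4][OH:7].C1CC1[C:1]1=[CH:5]CC1`. What sits on the reacting atoms? Selenium, Se4, carries a methyl group and the oxygen O7, and it is bonded to C1. C1 carries a cyclopropyl group as well and belongs to a four-membered carbon ring. Its ring neighbour C5 is a methylene carbon, and H5 is one of the two hydrogens on C5.

Which bonds have to change? Comparing the two sides, H5-O7 forms, H5-C5 breaks and C1-Se4 breaks. C5-C1 rises to a double bond, and Se4-O7 drops to a single bond. The ring stays four-membered and the cyclopropyl group stays on C1. On the selenium side, the methyl group remains on Se4, and O7 now carries the former H5. As drawn, from left to right, this step is a selenoxide syn elimination.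

So much the drawing can establish. It cannot supply an energy, and a sceptic has to ask where any energy comes from. The saddle point and the minima on both sides were optimised at B3LYP-D3(BJ)/def2-SVP, and every other level here is a single point on those structures. Two questions remain open. How much does the barrier of this one step depend on the level? And what happens to the reaction energy from level to level?

Any number needs its terms stated. The setting, unless another is named: electronic energy, B3LYP-D3(BJ)/def2-SVP, the gas phase, with a barrier measured from the reactant at its lowest located minimum.

What does each change of level do? Take the opening check: from B3LYP-D3(BJ)/def2-SVP to B3LYP/6-31G(d)//B3LYP-D3(BJ)/def2-SVP the barrier, counted from the reactant at its lowest located minimum, moves by 1.0 kcal/mol: the two values count as about the same; both barriers are in electronic energy in the gas phase. Stay with that basis set for the second check: from B3LYP-D3(BJ)/def2-SVP to M06-2X/6-31G(d)//B3LYP-D3(BJ)/def2-SVP the barrier, counted from the reactant at its lowest located minimum, rises by 6.9 kcal/mol; both barriers are in electronic energy in the gas phase. The third check returns to the basis set of the optimisation: from B3LYP-D3(BJ)/def2-SVP to ωB97X-D/def2-SVP//B3LYP-D3(BJ)/def2-SVP the barrier, counted from the reactant at its lowest located minimum, rises by 6.0 kcal/mol; both barriers are in electronic energy in the gas phase. The fourth check brings a basis set of its own: from B3LYP-D3(BJ)/def2-SVP to ωB97M-V/def2-TZVP//B3LYP-D3(BJ)/def2-SVP the barrier, counted from the reactant at its lowest located minimum, rises by 8.8 kcal/mol; both barriers are in electronic energy in the gas phase.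

Shifts need a reference, and a reader still has to ask what the barriers themselves are. The calculation starts from a barrier that comes to 19.9 kcal/mol in electronic energy above the reactant at its lowest located minimum at B3LYP-D3(BJ)/def2-SVP in the gas phase. Taking the levels in the same order, the opening single point gives a barrier that comes to 20.9 kcal/mol in electronic energy above the reactant at its lowest located minimum at B3LYP/6-31G(d)//B3LYP-D3(BJ)/def2-SVP in the gas phase. The second brings a barrier that comes to 26.8 kcal/mol in electronic energy above the reactant at its lowest located minimum at M06-2X/6-31G(d)//B3LYP-D3(BJ)/def2-SVP in the gas phase. The third yields a barrier that comes to 25.9 kcal/mol in electronic energy above the reactant at its lowest located minimum at ωB97X-D/def2-SVP//B3LYP-D3(BJ)/def2-SVP in the gas phase. The fourth arrives at a barrier that comes to 28.7 kcal/mol in electronic energy above the reactant at its lowest located minimum at ωB97M-V/def2-TZVP//B3LYP-D3(BJ)/def2-SVP in the gas phase.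

That leaves the second question, which concerns the two sides of the drawing and the saddle point not at all. What separates the reactant from the selenium product and the ring product? The optimisation level itself has a reaction energy that comes to 7.4 kcal/mol in electronic energy between the separate, relaxed molecules of the two sides at B3LYP-D3(BJ)/def2-SVP in the gas phase. Next stands a reaction energy that comes to -0.1 kcal/mol in electronic energy between the separate, relaxed molecules of the two sides at B3LYP/6-31G(d)//B3LYP-D3(BJ)/def2-SVP in the gas phase. The following single point gives a reaction energy that comes to 6.8 kcal/mol in electronic energy between the separate, relaxed molecules of the two sides at M06-2X/6-31G(d)//B3LYP-D3(BJ)/def2-SVP in the gas phase. Then comes a reaction energy that comes to 7.1 kcal/mol in electronic energy between the separate, relaxed molecules of the two sides at ωB97X-D/def2-SVP//B3LYP-D3(BJ)/def2-SVP in the gas phase. The list closes with a reaction energy that comes to 7.2 kcal/mol in electronic energy between the separate, relaxed molecules of the two sides at ωB97M-V/def2-TZVP//B3LYP-D3(BJ)/def2-SVP in the gas phase.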